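Which bonds have to be made and broken in `CC[C@@H]1C[N:7]([Si:6](C)(C)C)[C:9]1=[O:4]>>CC[C@@H]1C[N:7]=[C:9]1[O:4][Si:6](C)(C)C`? Si6-O4 forms and Si6-N7 breaks. N7-C9 rises to a double bond and C9-O4 drops to a single bond. One bond forms, one breaks, and two change their order in the same step.

What travels? Si6 carries three methyl groups on both sides of the arrow, and its fourth neighbour is what differs: N7 in the reactant, O4 in the product. The trimethylsilyl group goes over whole. N7 and O4 are both attached to C9, so the group passes between two atoms that share one neighbour.

What stays untouched? N7 and C9 are neighbours in a four-membered ring, which also holds a methylene carbon on N7 and, on C9, a carbon bearing an ethyl group and one hydrogen. That ethyl-bearing carbon is a stereocentre, and none of its bonds changes. The ring stands in both drawn structures.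

What do the two ends look like? In the reactant N7 has three single bonds, to Si6, C9 and the methylene carbon, and C9 bears O4 as a carbonyl oxygen. In the product N7 has two neighbours, C9 by a double bond and the methylene carbon by a single bond, and O4 has two single bonds, to C9 and Si6. Neither structure bears a formal charge, and the two are isomers.

How high is the saddle point between these two minima? Energies are electronic, at B3LYP-D3(BJ)/def2-SVP; the barrier is counted from the minimum at the reactant end of the path; each number in a solvent rests on single points at the gas-phase geometries and is set against the gas phase; 0.5 kcal/mol or less counts as about the same. For the passage of the silyl group from N7 to O4, the calculation arrives at a barrier of 38.8 kcal/mol in the gas phase. With the conductor-like model, acetonitrile raises the barrier by 1.9 kcal/mol; toluene raises it by 1.0 kcal/mol. With SMD, acetonitrile raises the barrier by 1.3 kcal/mol; toluene raises it by 0.8 kcal/mol. For acetonitrile SMD leaves the barrier 0.6 kcal/mol below the conductor-like model's, the larger of the two gaps between the models.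

Where in the structures does the change sit? The charges are IAO charges. The labelled atoms as drawn are Si6, the silicon of the silyl group, O4, the carbonyl oxygen, N7, the ring nitrogen, and C9, the ring carbon that bears O4; Si6-O4 forms, Si6-N7 breaks, N7-C9 rises to a double bond and C9-O4 drops to a single bond. The labelled atoms bear about as much charge, whatever its sign, at the transition state as at the reactant end of the path. Of every 100 steps computed alike whose labelled atoms bear about as much charge, signs aside, at the transition state, acetonitrile in the conductor-like model lowers the barrier in 46, leaves it about the same in 36 and raises it in 18: this step is one of the 18 with the higher barrier; in SMD acetonitrile raises this step's barrier.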